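`C[C:1]#[C:4][CH2:9][N@@+:5](C)(c1cccc([N+](=O)[O-])c1)[O-:8]`

C1-O8 has to form and C9-N5 has to break in `C[C:1]#[C:4][CH2:9][N@@+:5](C)(c1cccc([N+](=O)[O-])c1)[O-:8]>>C[C:1](=[C:4]=[CH2:9])[O:8][N:5](C)c1cccc([N+](=O)[O-])c1`.

As drawn, from left to right, this step is a [2,3] shift of propargylamine N-oxides to O-allenyl hydroxylamines.

Which groups sit on the reacting atoms? C9 is a methylene group between N5 and C4. C1 carries a methyl group and is triply bonded to C4. N5 carries a methyl group, a benzene ring with a nitro group in the meta position, and O8. As drawn, N5 bears a formal positive charge and O8 a formal negative one. In the product O8 is still bonded to N5, and the formal charges at these two atoms are gone. The chain between the two reacting bonds changes as well: C4-C9 rises to a double bond, and C1-C4, triple in the reactant, is double in the product.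

How long are the two reacting bonds on the way over? The amine side of the molecule starts with a C9-N5 distance of 1.54 Å at the reactant end of the path. The optimised structure of the saddle point has lengths of 2.68 Å for C1-O8 and 1.98 Å for C9-N5 at the transition state. The finished bond to oxygen has a C1-O8 distance of 1.40 Å at the product end of the path.

How far has each bond come, and which of the two has come further? By bond order is meant the Wiberg bond order in the IAO basis, by charge the IAO charge, at B3LYP-D3(BJ)/def2-SVP. C9-N5 has made 45% of its change in bond order at the transition state, and C1-O8 has made 9% of its change in bond order. C9-N5 is further along than C1-O8 at the transition state. The carbon chain between them shows C4-C9 with a bond order of 1.26 at the transition state and C1-C4 with a bond order of 2.59.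

Where between reactant and product does this structure lie? The two forming and breaking bonds have made 27% of their change in bond order on average. This is an early transition state.

O8 carries the formal negative charge of the reactant, and C9 is the carbon that parts from nitrogen. How does charge shift on these two atoms? The calculation has O8 with a charge of -0.69 e at the reactant end of the path and O8 with a charge of -0.54 e at the transition state. For the methylene carbon the path begins with C9 with a charge of -0.16 e at the reactant end of the path and arrives at C9 with a charge of -0.25 e at the transition state.

How high is the barrier? Unless something else is named, an energy here is an enthalpy at ωB97M-V/def2-TZVP on geometries from B3LYP-D3(BJ)/def2-SVP in the gas phase and a barrier is counted from the reactant at its lowest located minimum. With the saddle point and the minima on both sides kept as optimised at B3LYP-D3(BJ)/def2-SVP, the barrier in enthalpy above the reactant at its lowest located minimum in the gas phase comes to 11.5 kcal/mol at B3LYP-D3(BJ)/def2-SVP, 17.9 kcal/mol at ωB97X-D/6-311+G(d,p), 16.6 kcal/mol at ωB97X-D/def2-SVP, 17.3 kcal/mol at ωB97X-D/def2-TZVP and 19.0 kcal/mol at ωB97M-V/def2-TZVP.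

What does a continuum around the molecule do to that barrier? At B3LYP-D3(BJ)/def2-SVP, in electronic energy, a conductor-like polarizable continuum model of acetonitrile in place of the gas phase raises the barrier, counted from the reactant at its lowest located minimum, by 1.1 kcal/mol.

Where does the step end? The path closes with a -16.7 kcal/mol reaction energy between the reactant and the product, each at its lowest located minimum, in enthalpy at ωB97M-V/def2-TZVP//B3LYP-D3(BJ)/def2-SVP in the gas phase.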